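`N[CH2:3][C:4](OO)=[CH2:2]`

Student: Which bonds change when this amine, with a hydroperoxy group on its double bond, ends up with a three-membered ring?

Tutor: Take it from the drawing, where an amino group sits on C3 and a hydroperoxy group sits on C4: `N[CH2:3][C:4](OO)=[CH2:2]>>N[C@@H:3]1[CH2:2][C@@H:4]1OO`. A class here gathers steps in which the same bonds change; in this step a carbon-carbon bond forms, a carbon-hydrogen bond forms, a carbon-hydrogen bond breaks and a carbon-carbon double bond becomes a single bond; its fellow members are steps that start from one molecule, from a public data set, recomputed here. The class takes in which changing bonds share an atom and leaves out all else in a structure; in size the members go up to 9 non-hydrogen atoms.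

The reactant is one open-chain molecule, a primary amine with a chain of three carbons. C2 is a terminal methylene carbon, joined by a double bond to C4. C4 carries the hydroperoxy group and has a single bond to C3. C3 carries the amino group and two hydrogens, one of which is H3.

Now follow the labels across the arrow. H3 changes carbon: C3-H3 breaks and C4-H3 forms. The two ends of the carbon chain become joined, as C3-C2 forms. C4-C2 drops to a single bond. At the saddle point the reacting atoms C2, C3, C4 and H3 form a ring of four atoms.

The product is a cyclopropane, and its three-membered ring of carbons is what is new. In it, C3 bears the amino group and one hydrogen, C4 bears the hydroperoxy group and the former H3, and C2 is a ring methylene.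

In this class one molecule passes through the saddle point; its barriers here are measured from the minimum at the reactant end of the path, at B3LYP-D3(BJ)/def2-SVP, on that level's own geometries and harmonic frequencies, the gas ideal at 1 atm, 298.15 K. A Gibbs free energy of activation adds to the electronic barrier the changes in zero-point energy, thermal enthalpy and, times minus the temperature, entropy. In free energy the barrier of this step reads 57.1 kcal/mol, in electronic energy 60.1 kcal/mol: they differ by the correction, -3.0 kcal/mol. 53 of this class's steps give a median correction of -3.0 kcal/mol; their middle four fifths span -4.1 kcal/mol to -1.1 kcal/mol; the step told here lies inside that range. On a further step of the class take 3.0 kcal/mol off the electronic barrier and keep a margin of 1.9 kcal/mol: that held in at least four of five counted steps. Applied here the rule yields 57.1 kcal/mol, the calculation 57.1 kcal/mol; that leaves 0.0 kcal/mol, which is inside the margin.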